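What does it take for the ring in `C=[C:1]1[C:4](=O)[NH:5][C:9]1=C>>C=[C:1]=[C:4]=O.C=[C:9]=[NH:5]` to come apart, and how far does the barrier of that step depend on the kind of calculation?

Two bonds have to break, C9-C1 and N5-C4. In the same step C4-C1 rises to a double bond, and N5-C9 rises to a double bond. By its class are meant the steps of two public data sets, computed anew, that share its pattern of bonds formed, broken and changed in order between the same elements.

Now take the reactant, `C=[C:1]1[C:4](=O)[NH:5][C:9]1=C`. It is a ring of four atoms, and reading around it you meet C1, C4, N5 and C9, with C9 joined back to C1. The four bonds named above are exactly the four bonds of this ring. C4 bears the carbonyl oxygen and is bonded to N5, so the ring is a cyclic amide. N5 carries one hydrogen. C1 and C9 each bear a methylene group, attached by a double bond outside the ring. The molecule has no other substituent, and every atom is uncharged as drawn.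

The two bonds that break share no atom, so the ring divides into two pairs of atoms: C1 with C4, and N5 with C9. The first fragment is `C=[C:1]=[C:4]=O`, a ketene in which C4 now bears two double bonds, one to the oxygen and one to C1, while C1 keeps its methylene group, giving a chain of three cumulated double bonds. The second fragment is `C=[C:9]=[NH:5]`, a ketenimine in which C9 bears two double bonds, one to its methylene carbon and one to N5, and N5 keeps its hydrogen.

At the saddle point the reacting atoms form a ring of four atoms.

Electronic energies in the gas phase, barriers from the minimum at the reactant end of the path; both levels on geometries from B3LYP-D3(BJ)/def2-SVP. This step's barrier is 77.4 kcal/mol at B3LYP/def2-SVP and 77.9 kcal/mol at B3LYP-D3(BJ)/def2-SVP: it moves by +0.5 kcal/mol. Its class, 85 steps computed alike, has a median of -0.5 kcal/mol for that change, with eight of ten from -0.8 kcal/mol to +0.1 kcal/mol: this step lies over the upper end of that span. A small median move, -0.5 kcal/mol: what counts on a next step of this class computed alike is the allowance, 0.6 kcal/mol around the barrier at B3LYP/def2-SVP with the median added: it held in eight of ten or more of these steps. On this step itself 77.4 kcal/mol with the median added gives 76.9 kcal/mol, 1.0 kcal/mol from the 77.9 kcal/mol at B3LYP-D3(BJ)/def2-SVP: outside that allowance; without the median added the miss is 0.5 kcal/mol; this step is one of the 85 steps counted.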